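Notes to self on one step, drawn with its labels: `O=[C:1]1[CH2:2]/[C:3](=C/OC(F)(F)F)[O:5]1>>O=[C:1]=[CH2:2].FC(F)(F)OC=[C:3]=[O:5]`.

The forecaster's first thought on seeing these structures was that C3 would already be trigonal. It reasoned that the C3-O5 bond was well set up to become the ketene carbonyl.

Now the drawing itself. The ring has four atoms: C1, C2, C3 and O5. C1 carries the carbonyl oxygen, and C3 carries the exocyclic double bond to the carbon with the trifluoromethoxy group. As drawn, from left to right, this step is a [2+2] cycloreversion of a 4-alkylidene beta-lactone to two ketenes. C2-C3 breaks, and C1-O5 breaks. C2-C1 rises to a double bond, and O5-C3 rises to a double bond as well. C1 and C2 leave as the plain ketene, while C3 and O5 leave as the ketene with the trifluoromethoxy group.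

What does somebody with only this drawing make of the transition state? The forecaster reasoned that cleavage of C2-C3 should run ahead of cleavage of C1-O5. It pictured C2-C3 stretched considerably and C1-O5 stretched moderately. The trifluoromethoxy group should make the forming ketene less stable and should raise the barrier. The forecaster reasoned that the group would also make the enol ether less donating. Release from the four-membered ring and the formation of two stable cumulenes should help, but two ketenes should still be a high-energy pair. The forecaster concluded that the reaction would be endothermic. Because the products should lie uphill, the transition state should lie late along the path. The forecaster inferred a figure for the barrier and one for each of the two breaking bonds.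

Now the calculation, bond by bond, starting with the two ring bonds that break. The optimised ring has C2-C3 at 1.51 Å at the reactant end of the path. For the same bond, the transition state has C2-C3 at 1.62 Å at the transition state. The forecast of 2.20 Å for C2-C3 is 0.58 Å longer than the calculated value.

The other breaking bond is next. The optimised ring has C1-O5 at 1.40 Å at the reactant end of the path, and the transition state has C1-O5 at 2.40 Å at the transition state. The forecast of 1.90 Å for C1-O5 is 0.50 Å shorter than the calculated value.

Lengths alone leave a question open: how far has each bond come at this point? The bond orders are of Wiberg's kind, in the IAO basis and the charges are IAO charges, at B3LYP-D3(BJ)/def2-SVP. The two breaking bonds appear as C2-C3 with a bond order of 0.75 at the transition state and C1-O5 with a bond order of 0.15. The remaining two ring bonds appear as C2-C1 with a bond order of 1.18 and O5-C3 with a bond order of 1.46. Put on a scale from reactant to product, C2-C3 has covered 26% of the way to its product bond order, and C1-O5 has covered 85% of the way to its product bond order. The forecast that cleavage of C2-C3 would run ahead of cleavage of C1-O5 does not hold. The two breaking bonds have made 55% of their change in bond order on average. The blind forecast that the transition state would be late does not hold: this is a central transition state. Along the path the bonds change in one stage, and along the path C2-C3 lags behind C1-O5.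

Charges are worth keeping as pairs, one atom at a time. The ring oxygen shows -0.32 e on O5 at the reactant end of the path, then -0.52 e on O5 at the transition state. The carbon bearing the exocyclic double bond shows 0.18 e on C3 at the reactant end of the path, then 0.27 e on C3 at the transition state. The carbonyl carbon shows 0.54 e on C1 at the reactant end of the path, then 0.57 e on C1 at the transition state. The methylene carbon shows -0.33 e on C2 at the reactant end of the path, then -0.33 e on C2 at the transition state.

That leaves the energies, and a note on what they mean. Unless something else is named, an energy here is an enthalpy at ωB97M-V/def2-TZVP on geometries from B3LYP-D3(BJ)/def2-SVP in the gas phase, and a barrier is counted from the reactant at its lowest located minimum. For the step as a whole, the calculation arrives at a reaction energy of 30.7 kcal/mol in enthalpy between the separate, relaxed molecules of the two sides at ωB97M-V/def2-TZVP//B3LYP-D3(BJ)/def2-SVP in the gas phase. How high is the climb to the transition state? It comes out as a barrier in enthalpy above the reactant at its lowest located minimum at ωB97M-V/def2-TZVP//B3LYP-D3(BJ)/def2-SVP in the gas phase that comes to 44.3 kcal/mol. The blind forecast of 35.0 kcal/mol for the barrier in enthalpy above the reactant at its lowest located minimum at ωB97M-V/def2-TZVP//B3LYP-D3(BJ)/def2-SVP in the gas phase lies 9.3 kcal/mol under the calculated value.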